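`CO[C@:1]1(C2OCCO2)[CH:9]=[CH:6][C:8]1=O`

Let us start at the board with C1. It carries a methoxy group and a dioxolane ring, and it is bonded to the carbonyl carbon C8 and to C9. The ring drawn in the reactant holds four atoms, all of them carbon. C9 and C6 share its double bond. We write the whole step out: `CO[C@:1]1(C2OCCO2)[CH:9]=[CH:6][C:8]1=O>>CO/[C:1](C1OCCO1)=[CH:9]\[CH:6]=[C:8]=O`. As drawn, from left to right, this step is an electrocyclic ring opening of a cyclobutenone to a vinylketene. Reading across the arrow, C1-C8 breaks, C6-C8 rises to a double bond, C1-C9 rises to a double bond and C6-C9 drops to a single bond.

What should this climb cost? The forecaster reasoned that the two groups on C1 would decide the barrier. It reasoned that a methoxy group should rotate outward, away from the emerging ketene chain. The forecaster inferred from the product as drawn that the methoxy group had rotated inward and the dioxolane ring outward. It reasoned that this sense of rotation would push an oxygen lone pair into the filled orbital along the breaking bond. The forecaster expected a barrier above that of an unsubstituted cyclobutenone opening.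

And where should the step end? The forecaster reasoned that opening the ring should roughly balance the loss of a strong carbonyl in favour of a cumulated ketene. It thought that conjugation of the ketene with the new double bond should help the product. The forecaster concluded that the open chain would lie above the ring.

Now we turn to the calculation. The level is ωB97M-V/def2-TZVP//B3LYP-D3(BJ)/def2-SVP in the gas phase and the energies are given in electronic energy, unless something else is named; a barrier is counted from the reactant at its lowest located minimum. The calculation gives this opening a barrier in electronic energy above the reactant at its lowest located minimum at ωB97M-V/def2-TZVP//B3LYP-D3(BJ)/def2-SVP in the gas phase that comes to 36.2 kcal/mol. On the height of that climb, the blind forecast of 33.0 kcal/mol for the barrier in electronic energy above the reactant at its lowest located minimum at ωB97M-V/def2-TZVP//B3LYP-D3(BJ)/def2-SVP in the gas phase was 3.2 kcal/mol too low.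

Next we hold the geometries still and swap the method. Side by side, the barrier in electronic energy above the reactant at its lowest located minimum in the gas phase, always with the saddle point and the minima on both sides as optimised at B3LYP-D3(BJ)/def2-SVP, comes to 34.2 kcal/mol at B3LYP-D3(BJ)/def2-SVP, 32.0 kcal/mol at B3LYP-D3(BJ)/def2-TZVP, 37.2 kcal/mol at ωB97X-D/6-311+G(d,p), 36.5 kcal/mol at ωB97X-D/def2-TZVP and 36.2 kcal/mol at ωB97M-V/def2-TZVP. We take the shifts one at a time. Set against B3LYP-D3(BJ)/def2-SVP, B3LYP-D3(BJ)/def2-TZVP//B3LYP-D3(BJ)/def2-SVP lowers the barrier, counted from the reactant at its lowest located minimum, by 2.2 kcal/mol, both in electronic energy in the gas phase. Next, set against B3LYP-D3(BJ)/def2-SVP, ωB97X-D/6-311+G(d,p)//B3LYP-D3(BJ)/def2-SVP raises the barrier, counted from the reactant at its lowest located minimum, by 3.0 kcal/mol, both in electronic energy in the gas phase. And set against B3LYP-D3(BJ)/def2-SVP, ωB97X-D/def2-TZVP//B3LYP-D3(BJ)/def2-SVP raises the barrier, counted from the reactant at its lowest located minimum, by 2.4 kcal/mol, both in electronic energy in the gas phase.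

Last come the continuum media, two models for each of two solvents. Going from the gas phase to a conductor-like polarizable continuum model of acetonitrile at B3LYP-D3(BJ)/def2-SVP, in electronic energy, moves the barrier, counted from the reactant at its lowest located minimum, by 0.1 kcal/mol, which counts as about the same. With the second model, going from the gas phase to the SMD (solvation model based on density) continuum model of acetonitrile at B3LYP-D3(BJ)/def2-SVP, in electronic energy, moves the barrier, counted from the reactant at its lowest located minimum, by 0.3 kcal/mol, which counts as about the same. Turning to the other solvent, going from the gas phase to a conductor-like polarizable continuum model of toluene at B3LYP-D3(BJ)/def2-SVP, in electronic energy, moves the barrier, counted from the reactant at its lowest located minimum, by 0.0 kcal/mol, which counts as about the same. With its second model, going from the gas phase to the SMD (solvation model based on density) continuum model of toluene at B3LYP-D3(BJ)/def2-SVP, in electronic energy, moves the barrier, counted from the reactant at its lowest located minimum, by 0.5 kcal/mol, which counts as about the same.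

Where does the step lead? The opening has a reaction energy in electronic energy between the minima at the two ends of the path at ωB97M-V/def2-TZVP//B3LYP-D3(BJ)/def2-SVP in the gas phase that comes to -7.3 kcal/mol. The path also shows a reaction energy in electronic energy between the minima at the two ends of the path at B3LYP-D3(BJ)/def2-SVP in the gas phase that comes to -11.4 kcal/mol. The two sides have a reaction energy in electronic energy between the separate, relaxed molecules of the two sides at ωB97M-V/def2-TZVP//B3LYP-D3(BJ)/def2-SVP in the gas phase that comes to -6.0 kcal/mol. The blind forecast of 7.0 kcal/mol for the reaction energy in electronic energy between the separate, relaxed molecules of the two sides at ωB97M-V/def2-TZVP//B3LYP-D3(BJ)/def2-SVP in the gas phase was 13.0 kcal/mol too high.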